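As drawn, the reaction `COC(=O)O[C:8]1=[CH:9][C@H:5](c2ccccc2)[O:3][C:7](=O)[CH2:1]1>>COC(=O)O[C:8](/[CH:9]=[CH:5]/c1ccccc1)=[CH2:1].O=[C:7]=[O:3]` starts from a six-membered lactone whose ring runs C7, O3, C5, C9, C8, C1 and back to C7. C5 carries the phenyl group and one hydrogen, is a stereocentre, and is bonded to the ring oxygen O3. C7 is the carbonyl carbon of the lactone: it holds O3, a second oxygen as the carbonyl group, and C1. C1 is a methylene group set between C7 and C8. C8 bears the methyl carbonate group through an oxygen atom and is joined by a double bond to C9, which holds one hydrogen and links the alkene to C5. The phenyl group therefore stands on one end of the carbon chain C5, C9, C8, C1, and the methyl carbonate stands on an inner atom of the same chain. Two bonds break: C1-C7 and C5-O3, the two ring bonds that tie the unit of C7 and O3 to that chain. Released from them, C7 leaves with both its oxygens as carbon dioxide, and O3-C7 rises to a double bond. The four carbons that stay make an open chain. C1-C8 rises to a double bond, C9-C5 rises to a double bond, and C8-C9 drops to a single bond, all in the same step. Each of the six ring bonds thus changes. The product is a diene with a terminal methylene group at C1, the methyl carbonate still on C8, and the phenyl group on C5, where the C9-C5 double bond is drawn trans. The stereocentre at C5 is gone, and the ring is gone with it. What remains is the height of the barrier between the lactone and these two fragments. No structure was relaxed in a solvent: each number there rests on single points at the gas-phase geometries and is set against the gas phase; energies are electronic, at B3LYP-D3(BJ)/def2-SVP, the barrier counted from the minimum at the reactant end of the path; 0.5 kcal/mol or less counts as about the same. The calculation finds for this step a barrier of 28.6 kcal/mol in the gas phase. The conductor-like model lowers the barrier by 4.6 kcal/mol in acetonitrile and lowers it by 2.4 kcal/mol in toluene. SMD lowers the barrier by 3.7 kcal/mol in acetonitrile and lowers it by 1.8 kcal/mol in toluene. For acetonitrile SMD leaves the barrier 0.9 kcal/mol above the conductor-like model's, the larger of the two gaps between the models. By charge is meant the IAO charge. The labelled atoms are the six ring atoms as drawn, C1, C5, C7, C8, C9 and O3, and at them C1-C7 and C5-O3 break, while C1-C8, C9-C5 and O3-C7 gain double-bond character and C8-C9 drops to a single bond. The labelled atoms bear 0.22 e more charge, whatever its sign, at the transition state than at the reactant end of the path. Of every 100 steps computed alike whose labelled atoms bear over 0.10 e more charge, signs aside, at the transition state, acetonitrile in the conductor-like model lowers the barrier in 64, leaves it about the same in 20 and raises it in 16: this step is one of the 64 with the lower barrier; in SMD acetonitrile lowers this step's barrier. This step's gas-phase barrier is better taken from ωB97M-V/def2-TZVP, which on the same geometries gives 35.6 kcal/mol.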